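Seeing these structures, the forecaster thought of a four-membered ring that should split into an isocyanate and an alkene. As drawn, from left to right, this step is a [2+2] cycloreversion of a beta-lactam to an alkene and an isocyanate. Let us write it on the board: `C[N:4]1[C:5](=O)[CH2:6][C@@H:2]1c1ccoc1>>C[N:4]=[C:5]=O.c1cc([CH:2]=[CH2:6])co1`. In `C[N:4]1[C:5](=O)[CH2:6][C@@H:2]1c1ccoc1` the ring runs through N4, C5, C6 and C2, with the methyl group on N4, the carbonyl oxygen on C5 and the furan ring on C2. C2-N4 and C6-C5 break, while C6-C2 and N4-C5 each rise to a double bond.

The forecaster reasoned that the furan ring on C2 could carry positive charge. It reasoned that N4 with its methyl group could carry a lone pair. A polar stretching of C2-N4 was therefore expected to be the comfortable leading motion, and that bond was expected to be long at the transition state. The forecaster judged C6-C5 an ordinary carbon-carbon bond next to a carbonyl, and it expected that bond to lag and reach only an intermediate length. The forecaster reasoned that opening the ring would repay its cost only in part at the transition state. It thought the isocyanate would offer no great driving force. It expected the furan ring on C2 to ease the climb, and it judged the size of the barrier from these thoughts. The forecaster expected a reaction that would be uphill or only mildly downhill, with both ring bonds well stretched and the new double bonds only partly developed; it concluded that the transition state would be late.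

Now to the calculation, where we look at C2-N4. The path begins with a C2-N4 distance of 1.47 Å at the reactant end of the path, and the optimised saddle point has a C2-N4 distance of 2.62 Å at the transition state. The forecast of 2.30 Å for C2-N4 is 0.32 Å shorter than the calculated value.

We move round the ring to C6-C5. The same path takes us from a C6-C5 distance of 1.54 Å at the reactant end of the path to a C6-C5 distance of 1.64 Å at the transition state. For this carbon-carbon bond, the forecast of 2.05 Å for C6-C5 is 0.41 Å longer than the calculated value.

The saddle point has a single imaginary frequency of 55i cm-1. C2-N4 makes up 81% of the stretching of the two breaking bonds in the imaginary mode, and C6-C5 makes up 19% of the stretching of the two breaking bonds in the imaginary mode.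

We need a yardstick for the next question: by bond order is meant the Wiberg bond order in the IAO basis, by charge the IAO charge, at B3LYP-D3(BJ)/def2-SVP. The two breaking bonds stand at a C2-N4 bond order of 0.16 at the transition state and a C6-C5 bond order of 0.73. The other two ring bonds carry a C6-C2 bond order of 1.18 and an N4-C5 bond order of 1.46. So how far has each bond come? C2-N4 has made 84% of its change in bond order, and C6-C5 has made 21% of its change in bond order. The two breaking bonds have made 52% of their change in bond order on average, and the structure has a synchronicity of 0.41 at the transition state. The blind forecast that the transition state would be late does not hold: the transition state is central.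

That leaves the energies. Energies are given in free energy (low modes after Grimme, 1 M) at ωB97M-V/def2-TZVP//B3LYP-D3(BJ)/def2-SVP in the gas phase, unless something else is named, and a barrier is counted from the reactant at its lowest located minimum. For the overall step the calculation gives a reaction energy of 2.8 kcal/mol in free energy (low modes after Grimme, 1 M) between the separate, relaxed molecules of the two sides at ωB97M-V/def2-TZVP//B3LYP-D3(BJ)/def2-SVP in the gas phase.

We can also surround the molecule with a continuum. Going from the gas phase to a conductor-like polarizable continuum model of acetonitrile at B3LYP-D3(BJ)/def2-SVP, in electronic energy, lowers the barrier, counted from the reactant at its lowest located minimum, by 2.5 kcal/mol, and going from the gas phase to a conductor-like polarizable continuum model of toluene at B3LYP-D3(BJ)/def2-SVP, in electronic energy, lowers the barrier, counted from the reactant at its lowest located minimum, by 1.3 kcal/mol.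

We come to the climb itself. In the calculation, the barrier in free energy (low modes after Grimme, 1 M) above the reactant at its lowest located minimum in the gas phase, always with the saddle point and the minima on both sides as optimised at B3LYP-D3(BJ)/def2-SVP, comes to 44.6 kcal/mol at B3LYP-D3(BJ)/def2-SVP, 41.6 kcal/mol at B3LYP-D3(BJ)/6-31G(d), 40.1 kcal/mol at B3LYP-D3(BJ)/def2-TZVP, 55.1 kcal/mol at ωB97X-D/def2-SVP and 49.3 kcal/mol at ωB97M-V/def2-TZVP. The blind forecast of 40.0 kcal/mol for the barrier in free energy (low modes after Grimme, 1 M) above the reactant at its lowest located minimum at ωB97M-V/def2-TZVP//B3LYP-D3(BJ)/def2-SVP in the gas phase lies 9.3 kcal/mol under the calculated value.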